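In `CC(=O)/[C:6](=[CH:9]/[CH-:4][N+:5](C)=[CH2:3])[CH3:7]>>CC(=O)[C:6](/[CH:9]=[CH:4]\[N:5](C)[CH3:3])=[CH2:7]` we have to make H7-C3 and break H7-C7. Let us read along the chain. C7 starts as a methyl carbon on C6. C3 starts as the methylene end of the double bond to N5, which carries the positive formal charge, and the negative formal charge stands on C4. H7 has to pass from C7 to C3. Around that transfer, C7-C6 rises to a double bond and C9-C4 rises to a double bond, while C6-C9 drops to a single bond and N5-C3 drops to a single bond. The product, `[CH2:7]=[C:6](/[CH:9]=[CH:4]\[N:5](C)[CH3:3])C(C)=O`, carries no formal charges, and C3 has become a methyl carbon on N5.

Now we change one thing. The acetyl group on C6 comes off and a 4-bromophenyl group goes on in its place, which gives us `[CH2:3]=[N+:5](C)[CH-:4]/[CH:9]=[C:6](\[CH3:7])c1ccc(Br)cc1` as the second reactant. Everything else on the board stays as drawn. Where does the new group sit relative to the reacting atoms? C6 is neither the carbon that gives up H7 nor the carbon that takes it up. It is bonded directly to C7, and C3 lies beyond C9, C4 and N5. The group therefore stands next to one of the two carbons at the ends of the transfer, and away from the other.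

What does this swap do to the barrier? What happens at each end of the moving hydrogen at the transition state? And where does each member end up?

For the barrier we need energies, and here the level is ωB97M-V/def2-TZVP//B3LYP-D3(BJ)/def2-SVP in the gas phase, energies are told in electronic energy and a barrier is measured from the minimum at the reactant end of the path, save where something else is named. Setting the two reactants side by side, from the acetyl member to the 4-bromophenyl member the barrier in electronic energy above the minimum at the reactant end of the path at ωB97M-V/def2-TZVP//B3LYP-D3(BJ)/def2-SVP in the gas phase goes down by 1.7 kcal/mol, from 6.8 kcal/mol to 5.1 kcal/mol.

Now we look at each member's transition state. Bond orders are Wiberg bond orders in the IAO basis and charges are IAO charges, at B3LYP-D3(BJ)/def2-SVP. Does either of the two bonds run on from the other? At the transition state of the acetyl member, H7-C7 and H7-C3 are about equally far along, and H7-C7 and H7-C3 are about equally far along at the transition state of the 4-bromophenyl member. How far have they come? The two forming and breaking bonds have made 39% of their change in bond order on average at the transition state of the acetyl member, while the two forming and breaking bonds have made 34% of their change in bond order on average at the transition state of the 4-bromophenyl member. On the position of the saddle point along the path, the transition state is early in both members. The two members are about the same in the charge on H7 and the synchronicity, all at the transition state.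

Take C7, the carbon next to the new group, as H7 leaves it. The charge on C7 at the transition state of the 4-bromophenyl member, -0.37 e, is more negative than that at the transition state of the acetyl member, -0.34 e. At the other end of the transfer, H7 is arriving on C3. The charge on C3 at the transition state of the acetyl member, -0.26 e, is more positive than that at the transition state of the 4-bromophenyl member, -0.29 e.

Where does each step end? The reaction energy in electronic energy between the minima at the two ends of the path at ωB97M-V/def2-TZVP//B3LYP-D3(BJ)/def2-SVP in the gas phase for the 4-bromophenyl member, -25.7 kcal/mol, is lower than that for the acetyl member, -20.1 kcal/mol.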